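`C[C:2](C)=[O+:3][O-:9].C[NH:7]Cc1ccoc1`

Three bonds have to be made or broken here, C2-N7, O9-H7 and N7-H7, and you can read all three off this drawing: `C[C:2](C)=[O+:3][O-:9].C[NH:7]Cc1ccoc1>>C[C:2](C)([O:3][OH:9])[N:7](C)Cc1ccoc1`. The step drawn here, read from left to right, is an addition of an N-H bond across a carbonyl oxide.

What do you have on the left? One molecule is the carbonyl oxide `C[C:2](C)=[O+:3][O-:9]`. Its C2 carries two methyl groups and a double bond to O3; O3 has the formal plus charge, and O9, the end of the chain, has the formal minus charge. The other molecule is the secondary amine `C[NH:7]Cc1ccoc1`, in which N7 bears H7, a methyl group and a methylene group attached to a furan ring.

And on the right? You have one molecule, `C[N:7](Cc1ccoc1)[C:2](C)(C)[O:3][OH:9]`. Which atom of the carbonyl oxide takes the nitrogen? It is C2: C2-N7 forms and joins the two halves. Where does the hydrogen stand now? N7-H7 breaks, and O9-H7 is a new bond on the terminal oxygen. C2-O3 drops to a single bond, and the formal charges on O3 and O9 are gone. What do you find at the reacting atoms? C2 now bears two methyl groups, O3 and N7, with no hydrogen on it; N7 is a tertiary amine nitrogen; O3 and O9 form a hydroperoxide group.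

Throughout this class two molecules become one; both reaction energies are differences between the separate, relaxed molecules of the two sides, product side less reactant side; the geometries, the harmonic frequencies and the energies all come from one level, B3LYP-D3(BJ)/def2-SVP in the gas phase; ideal gases, 1 atm for each species, 298.15 K: so the free energies are defined; the entropy term is the step's change of entropy times minus the temperature, and entropy that is lost gives that term a plus sign. A correction of +17.5 kcal/mol leads from this step's reaction energy of -42.9 kcal/mol in electronic energy to -25.4 kcal/mol in free energy. The entropy term alone comes to +14.7 kcal/mol: the product is one molecule where two moved and turned freely, and that motion is now vibration; zero-point energy and thermal enthalpy make up the other +2.8 kcal/mol of the correction. Leaving the class aside and counting all 30,148 computed steps in which two molecules become one, none larger than 28 non-hydrogen atoms, +18.1 kcal/mol is the median correction, and from +16.0 kcal/mol to +19.8 kcal/mol lie four in five; without a class to go by, the rule by the count of molecules gives the estimate: the electronic reaction energy plus 18.1 kcal/mol, with a margin of 2.1 kcal/mol. That margin comes from the classes counted, most of them cycloadditions, and does not hold for every class: many steps that join two molecules add only about 15 kcal/mol. The 41 steps counted for this class have their median correction at +15.8 kcal/mol, and four in five of the corrections lie between +13.9 kcal/mol and +17.2 kcal/mol; this step lies over that range. For a further step of the class: add 15.8 kcal/mol to its electronic reaction energy to obtain the one in free energy; margin 1.9 kcal/mol (how far that range reaches from its median: at least four in five of the counted steps stay within that margin); the margins told here describe the correction's spread, not the reaction energy's accuracy. On this step, by the count of molecules alone, -42.9 kcal/mol plus 18.1 kcal/mol gives -24.8 kcal/mol, which lies 0.6 kcal/mol from the computed -25.4 kcal/mol: inside the count's margin of 2.1 kcal/mol. By the class's median, -42.9 kcal/mol plus 15.8 kcal/mol, the estimate for this step is -27.1 kcal/mol: a gap of 1.7 kcal/mol to the computed -25.4 kcal/mol, inside the class's margin of 1.9 kcal/mol; on this step the rule by the count of molecules is the closer of the two; since the class's margin is the longer side of the class's range, a step beyond the end nearer the median can still lie inside that margin.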